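`C/[CH:1]=[CH:6]\N.C[O:3][CH:5](C)C`

Student: Which bonds have to be made and broken in this step, and what do I allow for when I quote its barrier?

Tutor: C5-C1 and O3-C6 have to be made and C5-O3 has to be broken in this reaction: `C/[CH:1]=[CH:6]\N.C[O:3][CH:5](C)C>>C[O:3][CH:6](N)[CH:1](C)[CH:5](C)C`. The bonds that change in this step: a carbon-carbon bond forms, a carbon-oxygen bond forms, a carbon-oxygen bond breaks and a carbon-carbon double bond becomes a single bond; the members of its class, steps that start from two molecules, drawn from a public data set and recomputed here, share this pattern. For the class it counts which bonds change and which of them share an atom, nothing else in the molecules; no member has more than 10 non-hydrogen atoms.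

Start with the two molecules. The alkene `C/[CH:1]=[CH:6]\N` has the double bond C6-C1; C1 bears a methyl group and one hydrogen, and C6 bears an amino group and one hydrogen. The ether `C[O:3][CH:5](C)C` has O3 between a methyl group and C5, and C5 bears two methyl groups and one hydrogen. The C5-O3 bond breaks, and O3 is taken up by C6 in a new O3-C6 bond. C5 goes to C1 in a new C5-C1 bond, and C6-C1 drops to a single bond. At the saddle point the reacting atoms C5, C1, C6 and O3 form a ring of four atoms. The product `C[O:3][CH:6](N)[CH:1](C)[CH:5](C)C` is new in its two bonds: C6 now bears the methoxy group beside its amino group, and C1 now bears the isopropyl group beside its methyl group.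

Geometries from B3LYP-D3(BJ)/def2-SVP; on them electronic energies in the gas phase, barriers from the separated molecules. This step's barrier is 83.3 kcal/mol at B3LYP/def2-SVP and 75.0 kcal/mol at B3LYP-D3(BJ)/def2-SVP: it moves by -8.3 kcal/mol. That move has a median of -6.4 kcal/mol in its class (179 steps computed alike) and runs from -8.1 kcal/mol to -5.2 kcal/mol in eight of ten: this step lies under the lower end of that span. The rule to carry over to a next step of this class computed alike: barrier at B3LYP/def2-SVP plus the class's median gives the barrier at B3LYP-D3(BJ)/def2-SVP, within 1.7 kcal/mol for eight of ten or more of the steps counted. With nothing added this step's barriers at B3LYP/def2-SVP and at B3LYP-D3(BJ)/def2-SVP lie 8.3 kcal/mol apart; once the median is added the distance is 1.9 kcal/mol (the sum: 76.9 kcal/mol): outside the allowance. This step is itself among the 179 steps counted.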